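In the reaction `FC(F)(F)[C:3]1=[N:4][C@@H:8](c2ccncc2)[CH2:2]1>>FC(F)(F)[C:3](/[N:4]=[CH:8]/c1ccncc1)=[CH2:2]`, C3 carries a trifluoromethyl group, C8 carries one hydrogen and a pyridine ring attached through the carbon para to the pyridine nitrogen, and C2 is a methylene carbon with two hydrogens. N4 bears no substituent. The reactant is a four-membered ring of three carbon atoms and one nitrogen atom, with one double bond in the ring. That ring runs from C3 through N4, C8 and C2 back to C3, with the double bond between C3 and N4 and the one stereocentre at C8. The ring opens when C2-C8 breaks. In the same step C3-N4 drops to a single bond, while N4-C8 rises to a double bond and C2-C3 rises to a double bond. The product is an open chain in which C2 is a terminal methylene carbon and C8 is an imine carbon that has lost its stereocentre, with C3 and the pyridine ring trans across the new double bond at N4.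

32 reactions that we have computed ourselves make up a card (a summary in numbers, counted over reactions of one class) of this reaction's class: each is, as drawn, a four-electron ring opening of a 1-azetine; without exception they start from a 1-azetine with a methoxy, phenyl or trifluoromethyl group at position 2 and an aryl or hetaryl group at position 4; for each the path counted is the one that forms the new carbon-nitrogen double bond in the (E) form. The setting: electronic energy, ωB97M-V/def2-TZVP//B3LYP-D3(BJ)/def2-SVP, the gas phase; a barrier is measured from the minimum at the reactant end of the path. With 31.5 kcal/mol as their median, eight of ten of the card's barriers fall between 30.4 kcal/mol and 34.4 kcal/mol. The card's test on itself: each member is left out in turn and given the median of the others; the mean absolute error is 1.6 kcal/mol, and 69% of the estimates lie within two kcal/mol. Estimated from the other members alone, this reaction's barrier is 31.7 kcal/mol. The barrier that the calculation finds for this reaction is 31.4 kcal/mol. This reaction's barrier falls inside the span of eight of ten of the card's barriers. At 0.3 kcal/mol too high, the estimate's miss is smaller than the card's mean error of 1.6 kcal/mol. At the saddle point, C2-C8 spans 2.09 Å to 2.16 Å over the card's middle eight tenths, is estimated at 2.10 Å and calculated at 2.10 Å.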